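Student: How high is the barrier of this step, and how much does that number depend on the level of theory?

Tutor: Start with the bonds in `C[CH2:8][OH:9].C/[N:2]=[CH:3]/CC1CCC1>>C[CH:8]=[O:9].C[NH:2][CH2:3]CC1CCC1`: H8-C3 and H9-N2 form, while H8-C8 and O9-H9 break. As drawn, from left to right, this step is an uncatalysed transfer of two hydrogens from an alcohol to an imine. Now read the two molecules atom by atom. In the alcohol, C8 carries a methyl group, H8 and O9, and O9 carries H9. In the imine, N2 carries a methyl group and C3 carries a methylene group. That methylene group leads on to a four-membered ring. H8 passes from C8 to C3, and H9 passes from O9 to N2. C8-O9 rises to a double bond and C3-N2 drops to a single bond in the same step.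

The saddle point and the minima on both sides were optimised at B3LYP-D3(BJ)/def2-SVP in gas phase, and every other level here is a single point on those geometries. How high does this saddle point lie? What number does each level give for it? To put a figure on the first question: what follows is electronic energy at B3LYP-D3(BJ)/def2-SVP in the gas phase, with each barrier counted from the separated molecules, wherever nothing else is named. For this saddle point the calculation finds a barrier of 18.3 kcal/mol at B3LYP-D3(BJ)/def2-SVP in the gas phase, in electronic energy, above the separated molecules.

Now the other levels, one name at a time. Begin with the two that carry the name of the geometry's own functional. One single point of this kind yields a barrier of 25.0 kcal/mol at B3LYP/def2-SVP//B3LYP-D3(BJ)/def2-SVP in the gas phase, in electronic energy, above the separated molecules. A change of basis set yields a barrier of 24.0 kcal/mol at B3LYP-D3(BJ)/def2-TZVP//B3LYP-D3(BJ)/def2-SVP in the gas phase, in electronic energy, above the separated molecules. Another functional comes next, and here the calculation returns a barrier of 29.0 kcal/mol at M06-2X/def2-TZVP//B3LYP-D3(BJ)/def2-SVP in the gas phase, in electronic energy, above the separated molecules. The last two levels share yet another functional. The pair opens with a barrier of 17.0 kcal/mol at PBE0-D3(BJ)/def2-SVP//B3LYP-D3(BJ)/def2-SVP in the gas phase, in electronic energy, above the separated molecules. It closes with a barrier of 21.7 kcal/mol at PBE0-D3(BJ)/def2-TZVP//B3LYP-D3(BJ)/def2-SVP in the gas phase, in electronic energy, above the separated molecules.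

The two ends of the path carry a number of their own at each level. How do the relaxed molecules of the right side stand against those of the left? The series opens with a -6.2 kcal/mol reaction energy at B3LYP-D3(BJ)/def2-SVP in the gas phase, in electronic energy, between the separate, relaxed molecules of the two sides. In the same order as the barriers, the single points begin with a -5.5 kcal/mol reaction energy at B3LYP/def2-SVP//B3LYP-D3(BJ)/def2-SVP in the gas phase, in electronic energy, between the separate, relaxed molecules of the two sides. Next stands a -3.9 kcal/mol reaction energy at B3LYP-D3(BJ)/def2-TZVP//B3LYP-D3(BJ)/def2-SVP in the gas phase, in electronic energy, between the separate, relaxed molecules of the two sides. After it comes a -3.3 kcal/mol reaction energy at M06-2X/def2-TZVP//B3LYP-D3(BJ)/def2-SVP in the gas phase, in electronic energy, between the separate, relaxed molecules of the two sides. The closing pair brings a -6.5 kcal/mol reaction energy at PBE0-D3(BJ)/def2-SVP//B3LYP-D3(BJ)/def2-SVP in the gas phase, in electronic energy, between the separate, relaxed molecules of the two sides, and then a -4.3 kcal/mol reaction energy at PBE0-D3(BJ)/def2-TZVP//B3LYP-D3(BJ)/def2-SVP in the gas phase, in electronic energy, between the separate, relaxed molecules of the two sides.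

Now hold each barrier against the one at the geometry's own level, keeping the same order. Taking the levels one by one, from B3LYP-D3(BJ)/def2-SVP to B3LYP/def2-SVP//B3LYP-D3(BJ)/def2-SVP the barrier, counted from the separated molecules, rises by 6.7 kcal/mol; both barriers are in electronic energy in the gas phase. Next, from B3LYP-D3(BJ)/def2-SVP to B3LYP-D3(BJ)/def2-TZVP//B3LYP-D3(BJ)/def2-SVP the barrier, counted from the separated molecules, rises by 5.7 kcal/mol; both barriers are in electronic energy in the gas phase. With the change of functional, from B3LYP-D3(BJ)/def2-SVP to M06-2X/def2-TZVP//B3LYP-D3(BJ)/def2-SVP the barrier, counted from the separated molecules, rises by 10.7 kcal/mol; both barriers are in electronic energy in the gas phase. Then, from B3LYP-D3(BJ)/def2-SVP to PBE0-D3(BJ)/def2-SVP//B3LYP-D3(BJ)/def2-SVP the barrier, counted from the separated molecules, falls by 1.3 kcal/mol; both barriers are in electronic energy in the gas phase. Finally, from B3LYP-D3(BJ)/def2-SVP to PBE0-D3(BJ)/def2-TZVP//B3LYP-D3(BJ)/def2-SVP the barrier, counted from the separated molecules, rises by 3.4 kcal/mol; both barriers are in electronic energy in the gas phase.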